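What can be read off before any number? Start with the drawing. The starting triene is `F/[CH:2]=[C:4](Cl)/[CH:9]=[CH:1]\[CH:7]=[CH:10]/[CH3:6]`. At one end stands a methyl group, C6, bonded to C10, and one of its hydrogens, H6, is the atom on the move. At the other end C2 carries fluorine, and C4, next to it, carries chlorine. C9 bears a hydrogen and sits beside the chlorine-bearing C4. C1 and C7 link C9 to C10.

Where can H6 go? Two routes leave this one structure. The one-five hydrogen shift to ZZ-triene is `F/C=C(Cl)/[CH:9]=[CH:1]\[CH:7]=[CH:10]/[CH3:6]>>F/C=C(\Cl)[CH2:9]/[CH:1]=[CH:7]\[CH:10]=[CH2:6]`. On this route H6-C6 breaks and H6-C9 forms. C6-C10 and C7-C1 rise to double bonds, and C10-C7 and C1-C9 drop to single bonds. C9 ends as a saturated carbon between the double bonds on either side. The one-seven hydrogen shift to EZ-triene is `F/[CH:2]=[C:4](Cl)/[CH:9]=[CH:1]\[CH:7]=[CH:10]/[CH3:6]>>F[CH2:2]/[C:4](Cl)=[CH:9]\[CH:1]=[CH:7]/[CH:10]=[CH2:6]`. Here H6-C6 breaks as well, and H6-C2 forms. C6-C10, C7-C1 and C9-C4 rise to double bonds, while C10-C7, C1-C9 and C4-C2 drop to single bonds. C2 ends as a fluoromethyl carbon, and the three double bonds stand in one unbroken row. The fork, then, is a question of where H6 lands: on C9 or on C2.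

What would one expect from these structures alone? The forecaster reasoned that the cis internal double bonds would keep the chain curled, and that a helical coil would bring the methyl end to C2. It argued that a longer conjugated array would spread the developing charge and radical character over more atoms. The forecaster judged that fluorine on C2 would welcome the change of that carbon to a saturated fluoromethyl group. It reasoned that the one-seven shift would deliver a conjugated triene, and that this pull would be felt at the transition state. The forecaster expected that the one-seven hydrogen shift would have the lower barrier, and it judged how wide the gap between the two would be.

For the energies, unless something else is named, an energy here is an electronic energy at ωB97M-V/def2-TZVP on geometries from B3LYP-D3(BJ)/def2-SVP in the gas phase, and a barrier is counted from the reactant at its lowest located minimum. The blind forecast that the one-seven hydrogen shift to EZ-triene path would have the lower barrier holds: the barrier in electronic energy above the reactant at its lowest located minimum at ωB97M-V/def2-TZVP//B3LYP-D3(BJ)/def2-SVP in the gas phase on the one-seven hydrogen shift to EZ-triene path, 29.0 kcal/mol, is lower than that on the one-five hydrogen shift to ZZ-triene path, 39.7 kcal/mol. As for the size of the separation, the blind forecast of 9.0 kcal/mol for the gap by which the one-seven hydrogen shift to EZ-triene path would lie below the other, both barriers taken in electronic energy above the reactant at its lowest located minimum at ωB97M-V/def2-TZVP//B3LYP-D3(BJ)/def2-SVP in the gas phase, came out 1.7 kcal/mol too small, which counts as a hit.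

How do the two routes stand, then? The barrier in electronic energy above the reactant at its lowest located minimum at ωB97M-V/def2-TZVP//B3LYP-D3(BJ)/def2-SVP in the gas phase of the one-five hydrogen shift to ZZ-triene path lies 10.7 kcal/mol above that of the one-seven hydrogen shift to EZ-triene path. On these barriers, the one-seven hydrogen shift to EZ-triene path is favoured over the one-five hydrogen shift to ZZ-triene path, of the paths computed.

A sceptic now asks what sets the two transition states apart. For bond changes and charges, the bond orders are of Wiberg's kind, in the IAO basis and the charges are IAO charges, at B3LYP-D3(BJ)/def2-SVP. Where on the way does each saddle point stand? The transition state is central in both paths. How do the two bonds of H6 compare on the one-five route? H6-C6 and H6-C9 are about equally far along at the transition state of the one-five hydrogen shift to ZZ-triene path. And on the one-seven route, at the transition state of the one-seven hydrogen shift to EZ-triene path, H6-C6 and H6-C2 are about equally far along. Do the transfers of H6 differ in kind? The two paths are about the same in the mean share of their change in bond order that the two forming and breaking bonds have made, the charge on H6, the charge on C6 and the synchronicity, all at the transition state.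

What differs, then? The atom receiving H6 is a different carbon on each route. At the saddle points the calculation has C2 with a charge of 0.09 e at the transition state of the one-seven hydrogen shift to EZ-triene path, beside C9 with a charge of -0.21 e at the transition state of the one-five hydrogen shift to ZZ-triene path.

Do the two products sit apart as well? The reaction energy in electronic energy between the separate, relaxed molecules of the two sides at ωB97M-V/def2-TZVP//B3LYP-D3(BJ)/def2-SVP in the gas phase on the one-seven hydrogen shift to EZ-triene path, -0.3 kcal/mol, is lower than that on the one-five hydrogen shift to ZZ-triene path, 2.1 kcal/mol.

One check is left: how far does the separation hang on the level of theory? The barrier in electronic energy above the reactant at its lowest located minimum at B3LYP-D3(BJ)/def2-SVP in the gas phase on the one-seven hydrogen shift to EZ-triene path, 21.8 kcal/mol, is lower than that on the one-five hydrogen shift to ZZ-triene path, 37.5 kcal/mol.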